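Notes to self, starting from the drawings. One partner in both reactions is `C[C:1]#[N+:4][CH2-:5]`: C1 carries a methyl group and is joined through N4 to the methylene end, C5. The other partner in the nitro member is `O=[N+]([O-])[C:2]1=[CH:7]CCC1`, and in the trifluoromethyl member it is `FC(F)(F)[C:2]1=[CH:7]CCC1`. Each of these has a five-membered ring with one double bond. That double bond joins C2 and C7. C2 carries the varied group and C7 carries a hydrogen. The one change sits directly on an atom that gains a bond, and C7 is next to it.

The step as drawn for the nitro member is `C[C:1]#[N+:4][CH2-:5].O=[N+]([O-])[C:2]1=[CH:7]CCC1>>C[C:1]1=[N:4][CH2:5][C@H:7]2CCC[C@@:2]12[N+](=O)[O-]`. C1-C2 forms, C5-C7 forms, C1-N4 drops from a triple to a double bond, and C2-C7 drops to a single bond. The product `CC1=NC[C@H]2CCC[C@@]12[N+](=O)[O-]` has a new five-membered ring fused to the old one.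

The forecaster reasoned that the methylene partner would hand electrons from its high occupied orbital into the empty orbital of the alkene. The forecaster argued that both groups would withdraw electrons but in different ways. It reasoned that the nitro group would act by induction and by conjugation and would strongly lower that empty orbital. The forecaster thought the trifluoromethyl group would act by induction alone, and that it would lower the orbital much less. The forecaster expected the nitro member to have the lower barrier and guessed a size for the gap.

Unless something else is named, barriers are counted from the separated molecules and given in electronic energy, in the gas phase, at ωB97M-V/def2-TZVP//B3LYP-D3(BJ)/def2-SVP. The blind forecast that the nitro member would have the lower barrier holds: the barrier in electronic energy above the separated molecules at ωB97M-V/def2-TZVP//B3LYP-D3(BJ)/def2-SVP in the gas phase for the nitro member, -1.3 kcal/mol, is lower than that for the trifluoromethyl member, 2.5 kcal/mol. On the size of the gap, the blind forecast of 5.0 kcal/mol for the gap by which the nitro member would lie below the other, both barriers taken in electronic energy above the separated molecules at ωB97M-V/def2-TZVP//B3LYP-D3(BJ)/def2-SVP in the gas phase, came out 1.2 kcal/mol too large, which counts as a hit. Between the two members, the barrier in electronic energy above the separated molecules at ωB97M-V/def2-TZVP//B3LYP-D3(BJ)/def2-SVP in the gas phase of the nitro member lies 3.8 kcal/mol below that of the trifluoromethyl member.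

Now each transition state. By bond order is meant the Wiberg bond order in the IAO basis, by charge the IAO charge, at B3LYP-D3(BJ)/def2-SVP. The transition state is early in both members.

The varied group sits on C2. The bond to ask about next is C1-C2. Here the share of its change in bond order that C1-C2 has made at the transition state of the nitro member, 12%, is smaller than that at the transition state of the trifluoromethyl member, 19%. Then C5-C7, from the methylene end of the other partner: the share of its change in bond order that C5-C7 has made at the transition state of the trifluoromethyl member, 22%, and that at the transition state of the nitro member, 23%, are about the same. For the trifluoromethyl pair of bonds, C5-C7 and C1-C2 are about equally far along at the transition state of the trifluoromethyl member.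

Now the charges on the reacting atoms. On the atom with the group, the charge on C2 at the transition state of the nitro member, 0.01 e, is more positive than that at the transition state of the trifluoromethyl member, -0.08 e. On its new partner, the charge on C1 at the transition state of the nitro member, 0.10 e, is more positive than that at the transition state of the trifluoromethyl member, 0.06 e. At the methylene end, the charge on C5 at the transition state of the trifluoromethyl member, -0.26 e, is more positive than that at the transition state of the nitro member, -0.29 e. Its own new partner has C7 with a charge of -0.13 e at the transition state of the nitro member, set beside C7 with a charge of -0.15 e at the transition state of the trifluoromethyl member.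

The step ends at the fused product, and the reaction energy in electronic energy between the separate, relaxed molecules of the two sides at ωB97M-V/def2-TZVP//B3LYP-D3(BJ)/def2-SVP in the gas phase for the trifluoromethyl member, -80.7 kcal/mol, and that for the nitro member, -80.2 kcal/mol, are about the same. One last pair of barriers to file away: the barrier in electronic energy above the separated molecules at B3LYP-D3(BJ)/def2-SVP in the gas phase for the nitro member, -5.6 kcal/mol, is lower than that for the trifluoromethyl member, -1.2 kcal/mol.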